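Which bonds have to be made and broken in `CC(=O)c1ccc([C@H:7]2[CH:5]=[CH:2][CH2:1][O:3][S@:4]2=O)cc1>>CC(=O)c1ccc(/[CH:7]=[CH:5]/[CH:2]=[CH2:1])cc1.O=[S:4]=[O:3]`? You break two, C7-S4 and C1-O3, and you join no two atoms that were apart on the left of the arrow. What else changes? Follow the ring of the reactant `CC(=O)c1ccc([C@H:7]2[CH:5]=[CH:2][CH2:1][O:3][S@:4]2=O)cc1` by its labels: S4, O3, C1, C2, C5, C7, six atoms in all. C7 carries the benzene ring with the acetyl group, and that group stays on C7 across the arrow. Read across, and C5-C2 drops to a single bond, C7-C5 rises to a double bond, C2-C1 rises to a double bond, and O3-S4 rises to a double bond. On the right you are left with the diene `C=C/C=C/c1ccc(C(C)=O)cc1` and `O=S=O`. The step drawn here, read from left to right, is a retro-hetero-Diels-Alder loss of sulfur dioxide from a sultine to a diene. At the transition state the reacting atoms form a ring of six atoms, and its shape is endo.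

Where was that saddle point found? The saddle point and the minima on both sides were optimised at B3LYP-D3(BJ)/def2-SVP, and every other level you meet here is a single point on those geometries. That leaves you with open questions. What does each of the other levels do to the barrier? How high is the barrier at each one? And what becomes of the reaction energy? Energies are given in electronic energy at B3LYP-D3(BJ)/def2-SVP in the gas phase, unless something else is named, and a barrier is counted from the reactant at its lowest located minimum.

Start with the two levels that differ from the geometry's own in basis set alone. Set against B3LYP-D3(BJ)/def2-SVP, B3LYP-D3(BJ)/6-31G(d)//B3LYP-D3(BJ)/def2-SVP moves the barrier, counted from the reactant at its lowest located minimum, by 0.8 kcal/mol, which counts as about the same, both in electronic energy in the gas phase. Now the second of them: set against B3LYP-D3(BJ)/def2-SVP, B3LYP-D3(BJ)/def2-TZVP//B3LYP-D3(BJ)/def2-SVP lowers the barrier, counted from the reactant at its lowest located minimum, by 4.5 kcal/mol, both in electronic energy in the gas phase. The last level keeps that second basis set and changes the functional. Set against B3LYP-D3(BJ)/def2-SVP, ωB97X-D/def2-TZVP//B3LYP-D3(BJ)/def2-SVP raises the barrier, counted from the reactant at its lowest located minimum, by 4.1 kcal/mol, both in electronic energy in the gas phase.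

What, then, are the barriers themselves? Your reference point is the computed value for the geometry's own level, a barrier of 18.1 kcal/mol in electronic energy above the reactant at its lowest located minimum at B3LYP-D3(BJ)/def2-SVP in the gas phase. Take the single points in the order you have just met them, and the calculation gives a barrier of 17.3 kcal/mol in electronic energy above the reactant at its lowest located minimum at B3LYP-D3(BJ)/6-31G(d)//B3LYP-D3(BJ)/def2-SVP in the gas phase. The second single point yields a barrier of 13.6 kcal/mol in electronic energy above the reactant at its lowest located minimum at B3LYP-D3(BJ)/def2-TZVP//B3LYP-D3(BJ)/def2-SVP in the gas phase. The third brings a barrier of 22.2 kcal/mol in electronic energy above the reactant at its lowest located minimum at ωB97X-D/def2-TZVP//B3LYP-D3(BJ)/def2-SVP in the gas phase.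

Now look at the two ends of the path. What stands between the reactant and the separated products? For the reference, the step has an 11.4 kcal/mol reaction energy in electronic energy between the separate, relaxed molecules of the two sides at B3LYP-D3(BJ)/def2-SVP in the gas phase. The first single point gives a 9.7 kcal/mol reaction energy in electronic energy between the separate, relaxed molecules of the two sides at B3LYP-D3(BJ)/6-31G(d)//B3LYP-D3(BJ)/def2-SVP in the gas phase. The second brings a 0.1 kcal/mol reaction energy in electronic energy between the separate, relaxed molecules of the two sides at B3LYP-D3(BJ)/def2-TZVP//B3LYP-D3(BJ)/def2-SVP in the gas phase. The third yields a 2.5 kcal/mol reaction energy in electronic energy between the separate, relaxed molecules of the two sides at ωB97X-D/def2-TZVP//B3LYP-D3(BJ)/def2-SVP in the gas phase.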